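On seeing the two structures, the forecaster thought of a ring closure in which both new bonds to carbon would form in a single pass. The cost, it reasoned, would come from giving up pi bonding and from bending the straight chain of three nitrogens, and the two growing bonds should pay back part of that.

The drawn structures say this much. Partner A is `C[Si](C)(C)[N:6]=[N+:4]=[N-:1]`, which bears N1, N4 and N6, and partner B is `[CH2:8]=[CH:7]C`, which bears C7 and C8. In the first of these, N6 carries the trimethylsilyl group, N4 sits in the middle of the chain and N1 is the free end. In the second, C7 carries the methyl group and C8 is the methylene end. Two bonds form, N6-C8 and N1-C7, and the product `C[C@H:7]1[CH2:8][N:6]([Si](C)(C)C)[N:4]=[N:1]1` is a ring of five atoms with the silyl group still on nitrogen and the methyl group on the carbon next to N1.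

The forecaster reasoned that the methyl group should make C8 the readier carbon to bond, and that it would also be the more open one. It thought of N1 as the end of the nitrogen chain that would most want electrons. From this the forecaster expected the bond from N6 to the methylene end to be somewhat further along at the saddle point than the bond from N1 to the methyl-bearing carbon, and it guessed that the pull of N1 would keep the difference between the two lengths small. Its two lengths were guessed on either side of what it thought usual for ring closures of this kind.

For the barrier, the forecaster reasoned that neither the silyl group nor the methyl group should help the reaction along, and it expected a moderate climb from the weakly bound pair. As to the place of the saddle point, the forecaster judged that both bonds would still be long and the nitrogen chain only partly bent, and that the reaction should give off a fair amount of heat. Its guess was a central transition state.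

Now to the geometry. In the ring of five reacting atoms, the optimised saddle point has N6-C8 measuring 2.11 Å at the transition state, against N6-C8 measuring 1.47 Å at the product end of the path. The blind forecast of 2.18 Å for N6-C8 at the transition state came out 0.07 Å too long, which counts as a hit. The other new bond comes next, and the same structure shows N1-C7 measuring 2.12 Å, against N1-C7 measuring 1.49 Å at the product end of the path. On this second length, the blind forecast of 2.30 Å for N1-C7 at the transition state came out 0.18 Å too long. Set side by side, N6-C8 at the transition state, 2.11 Å, and N1-C7, 2.12 Å, are about the same.

How high is the climb? A word on conventions: what follows is enthalpy at B3LYP-D3(BJ)/def2-TZVP on geometries from B3LYP-D3(BJ)/def2-SVP in the gas phase wherever nothing else is named, with each barrier counted from the complex of the two partners. The calculation finds a 24.6 kcal/mol barrier in enthalpy above the complex of the two partners at B3LYP-D3(BJ)/def2-TZVP//B3LYP-D3(BJ)/def2-SVP in the gas phase. The blind forecast of 21.0 kcal/mol for the barrier in enthalpy above the complex of the two partners at B3LYP-D3(BJ)/def2-TZVP//B3LYP-D3(BJ)/def2-SVP in the gas phase came out 3.6 kcal/mol too low. Beyond the saddle point the ring closes with a -9.6 kcal/mol reaction energy in enthalpy between the minima at the two ends of the path at B3LYP-D3(BJ)/def2-TZVP//B3LYP-D3(BJ)/def2-SVP in the gas phase.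

What remains is how far the bonding has moved at the top of the climb. For this, by bond order is meant the Wiberg bond order in the IAO basis, by charge the IAO charge, at B3LYP-D3(BJ)/def2-SVP. Among the bonds that give up order, the saddle point carries a bond order of 1.45 for N6-N4 at the transition state, a bond order of 2.06 for N4-N1 and a bond order of 1.53 for C8-C7. For the two new bonds, the bond order of N6-C8 at the transition state, 0.37, and that of N1-C7, 0.38, are about the same. Counted against the product, on average the two forming bonds stand at 38% of their change in bond order at the transition state. Over the whole path, along the path the bonds change in one stage. Regarding where the saddle point lies between the two ends, the blind forecast that the transition state would be central does not hold: the transition state is early. For steps of this kind the more reliable ωB97M-V/def2-TZVP puts the reaction energy about 11 kcal/mol lower than B3LYP-D3(BJ)/def2-TZVP does, which would make it about -21 kcal/mol in enthalpy for this step.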